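I start with the drawing. The reactant is `Fc1c(F)c(F)c(-[c:12]2[cH:9][cH:2][c:13]([O:1][CH2:6][CH:3]=[CH2:5])[cH:4][cH:11]2)c(F)c1F`. O1 sits on the ring carbon C13. An allyl chain hangs from O1 through C6, with C3 and C5 as its double bond. C2 is a ring carbon next to C13, and it carries a hydrogen. Across the ring from C13 stands C12, and C12 carries the pentafluorophenyl group. On both paths, six atoms form the ring of the transition state: O1, C6, C3, C5, C2 and C13.

Which bonds change? C2-C5 forms. O1-C6 breaks. C13-O1 rises to a double bond, and C6-C3 rises to a double bond. C3-C5 drops to a single bond, and C2-C13 drops to a single bond. C2 ends up carrying the allyl chain through C5.

Where is the fork? I see the same bonds on both paths. The name differs: one path goes through a chair, the other through a boat. The chair path ends in `[CH2:6]=[CH:3][CH2:5][C@@H:2]1[CH:9]=[C:12](c2c(F)c(F)c(F)c(F)c2F)[CH:11]=[CH:4][C:13]1=[O:1]` and the boat path in `[CH2:6]=[CH:3][CH2:5][C@H:2]1[CH:9]=[C:12](c2c(F)c(F)c(F)c(F)c2F)C=C[C:13]1=[O:1]`, two drawings that differ at C2 alone. These are mirror images, and the hand drawn is arbitrary: each path gives both enantiomers.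

What would a forecaster make of this from the structures? The forecaster reasoned that the arene would flatten the six-atom array and reduce the chair preference. It judged that the preference would remain. The forecaster expected eclipsing along the forming bond in the boat. It pictured the chair as forming that bond with minimal eclipsing. The forecaster judged that the pentafluorophenyl group would pull on both paths equally. It thought that both paths would lose the same stabilisation of the ring. The forecaster expected that the chair path would have the lower barrier. It guessed a gap smaller than in flexible open-chain systems because the arene would flatten the array.

The level is ωB97M-V/def2-TZVP//B3LYP-D3(BJ)/def2-SVP in the gas phase and the energies are given in electronic energy, unless something else is named; a barrier is counted from the reactant at its lowest located minimum. The blind forecast that the chair path would have the lower barrier holds: the barrier in electronic energy above the reactant at its lowest located minimum at ωB97M-V/def2-TZVP//B3LYP-D3(BJ)/def2-SVP in the gas phase on the chair path, 41.0 kcal/mol, is lower than that on the boat path, 45.0 kcal/mol. On the size of the gap: the blind forecast of 3.0 kcal/mol for the gap by which the chair path would lie below the other, both barriers taken in electronic energy above the reactant at its lowest located minimum at ωB97M-V/def2-TZVP//B3LYP-D3(BJ)/def2-SVP in the gas phase, came out 1.0 kcal/mol too small, which counts as a hit.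

In the calculation, the chair path is favoured over the boat path, of the paths computed, and the barrier in electronic energy above the reactant at its lowest located minimum at ωB97M-V/def2-TZVP//B3LYP-D3(BJ)/def2-SVP in the gas phase of the boat path lies 4.0 kcal/mol above that of the chair path. One more pair of barriers belongs here. The barrier in electronic energy above the reactant at its lowest located minimum at B3LYP-D3(BJ)/def2-SVP in the gas phase on the boat path, 37.9 kcal/mol, is higher than that on the chair path, 35.1 kcal/mol. Now I check the products. The reaction energy in electronic energy between the separate, relaxed molecules of the two sides at ωB97M-V/def2-TZVP//B3LYP-D3(BJ)/def2-SVP in the gas phase on the chair path, 10.2 kcal/mol, and that on the boat path, 10.2 kcal/mol, are about the same.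

What sets the two saddle points apart? I go through the geometries. The bond orders are of Wiberg's kind, in the IAO basis, at B3LYP-D3(BJ)/def2-SVP. The transition state is central in both paths.

I start with the chair. Its saddle point shows lengths of 2.21 Å for C2-C5 and 2.15 Å for O1-C6 at the chair transition state. The two forming and breaking bonds have made 55% of their change in bond order on average. O1-C6 is further along than C2-C5 at the chair transition state.

The boat comes next. Its saddle point shows lengths of 2.27 Å for C2-C5 and 2.23 Å for O1-C6 at the boat transition state. The two forming and breaking bonds have made 55% of their change in bond order on average. And at the boat transition state, C2-C5 is less advanced than O1-C6.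

I set the two side by side. The mean share of their change in bond order that the two forming and breaking bonds have made at the chair transition state, 55%, and that at the boat transition state, 55%, are about the same. The synchronicity at the boat transition state, 0.64, is smaller than that at the chair transition state, 0.71.

Does the barrier go along with the C2-C5 distance at the transition state?

In this pair the lower barrier in electronic energy above the reactant at its lowest located minimum at ωB97M-V/def2-TZVP//B3LYP-D3(BJ)/def2-SVP in the gas phase goes with the shorter C2-C5 distance at the transition state.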